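Note to self, two drawings on one page: `[H]/N=[CH:7]\[C:14](=C)/[C:3](N)=[CH:12]/C>>[H]/N=[CH:7]\[CH:12](C)[C:3](N)=[C:14]=C` is the first reaction and `CC([NH:10][CH:13]=[O:15])[C:4](N)([OH:11])[CH3:9]>>CC([NH:10][CH:13]([OH:15])[CH3:9])[C:4](N)=[O:11]` is the second reaction. How large is the gap between the barriers of the imine carbon's shift that ends in an allene and of the methyl and hydrogen transfer that ends in an amide, at the two ends of the series from electronic energy to free energy?

Start with the first reaction and just read the atoms. The reactant is an open chain with a diene at its centre. C14 carries a terminal methylene and is joined to C3, and C3 carries an amino group and is double-bonded to C12. C12 has a methyl group and a hydrogen on it. The third double bond is the imine: C14 also carries the imine carbon C7, whose nitrogen bears a hydrogen. Hydrogens sit on the imine nitrogen, on C7, on the amino nitrogen, on C12, on the methyl group and on the terminal methylene, and every one of those bonds is still drawn in the product.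

What travels is the imine group. C14-C7 breaks and C7-C12 forms. C3-C14 rises to a double bond and C3-C12 drops to a single bond. At the end C12 is a saturated carbon carrying the imine carbon, the methyl group, a hydrogen and C3. C3 and C14 now belong to an allene, with the terminal methylene as its far end and the amino group still on C3. At the transition state C7, C14, C3 and C12 form a ring of four atoms.

The second reaction begins from an open chain whose one double bond is the carbonyl of a formyl group, made up of C13 and O15, on the nitrogen N10. N10 also has a hydrogen and is joined to a chain carbon with a methyl group and a hydrogen on it. The next carbon along is C4, which carries an amino group, the hydroxyl oxygen O11 with its hydrogen H11, and the methyl carbon C9. Hydrogens sit on both methyl groups, on the chain carbon, on N10, on C13, on the amino nitrogen and on O11.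

Two things travel here. C9-C4 breaks and C13-C9 forms, which carries the methyl group over from C4 to C13. O11-H11 breaks and O15-H11 forms, which carries the hydrogen from one oxygen to the other. C4-O11 rises to a double bond and C13-O15 drops to a single bond. At the end C4 is the carbonyl carbon of a primary amide, and C13 is a saturated carbon carrying a hydroxyl group, the methyl carbon C9, a hydrogen and N10. Six of the seven named atoms form a ring at the transition state: C13, C9, C4, O11, H11 and O15. N10 stands outside that ring.

Now the two side by side. Both carry a carbon group from one carbon to another, and both leave their amino group where it was drawn. In each, the count of double bonds is the same on the two sides of the arrow: three in the first reaction, one in the second. The drawings part in plenty of other ways. Oxygen appears in the second drawing alone, the first ends in an allene and the second in an amide, and the rings at the two transition states have four and six atoms.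

Reading both drawings at once, one or more of the bonds that form or break in the second reaction end at a hydrogen atom, in the first reaction none does; both start from one molecule and end as one; the two are paired because their electronic barriers lie within 5.0 kcal/mol, their heavy atoms within three, they share no molecule and are not of one class.

The level is ωB97M-V/def2-TZVP on geometries from B3LYP-D3(BJ)/def2-SVP in the gas phase throughout; each barrier is counted from the minimum at the reactant end of the path.

A frequency calculation at B3LYP-D3(BJ)/def2-SVP gives the zero-point and thermal terms; the temperature is 298.15 K.

The barrier of the first reaction, kind by kind, in kcal/mol: 78.1 (electronic energy), 75.3 (with zero-point energy), 75.1 (enthalpy), 75.8 (free energy, harmonic, 1 atm), 75.7 (free energy, low modes after Grimme, 1 M).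

From electronic energy to free energy, the second reaction's barrier in kcal/mol reads 78.6 (electronic energy), 74.7 (zero-point energy added), 74.4 (enthalpy), 75.1 (free energy, harmonic, 1 atm), 75.0 (free energy, low modes after Grimme, 1 M).

A move of the standard state from 1 atm to 1 M changes neither free-energy barrier: one species goes in and one saddle point comes out in each reaction.

Apart from the standard state, the last step moves the first reaction's barrier by -0.1 and the second's by -0.1 kcal/mol: the low modes' treatment after Grimme.

The two barriers lie within 1.0 kcal/mol of each other at both ends of the series, in electronic energy and in free energy (low modes after Grimme, 1 M).

Step by step, the first reaction's barrier less the second's changes by +1.1 with zero-point energy, by +0.1 on the way to enthalpy, by 0.0 on the way to free energy and by 0.0 kcal/mol in the last step: together +1.2 kcal/mol, from -0.5 kcal/mol in electronic energy to +0.7 kcal/mol in free energy (low modes after Grimme, 1 M); a plus raises the first reaction's barrier against the second's.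

No other step moves the gap as far as zero-point energy does; among pairs of this kind (a hydrogen at the changing bonds in one reaction alone; both from one molecule to one) chosen as this one is, computed alike, in which one step leads at all, it is that step in 74 of every 100.

With zero-point energy the second reaction's barrier changes by -3.9 and the first reaction's by -2.8 kcal/mol: the lower step is the second reaction's.

In the second reaction as drawn, O11-H11 breaks at the hydroxyl group on C4, the carbon that also carries the amino group and the methyl carbon C9.

Counted off the drawings, the first reaction has ten bonds to hydrogen at its start and the second twelve.

Above 2,500 cm-1 the first reaction has ten modes in the reactant and ten at the saddle point, the second twelve and eleven; in both the first count equals the number of bonds to hydrogen atoms; O11-H11, the one bond to hydrogen that breaks in the second reaction, stands beside one such mode that is missing at its saddle point; the first reaction has no bond to hydrogen that breaks and keeps every such mode.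

The first reaction's zero-point step has -0.1 from the modes above 2,500 cm-1 and -2.7 kcal/mol from all other modes together, the second's -5.0 and +1.1 kcal/mol: the part of the modes above 2,500 cm-1 is the lower in the second reaction.

In this pair, as in 79 of 100 of its kind, the lower zero-point step is that of the reaction with a hydrogen among the atoms whose bonds form or break; here every pair of the kind is counted, whichever step leads, and only the two zero-point steps are compared.

The modes above 2,500 cm-1 are the stretches of the bonds to hydrogen; in the second reaction the hydrogen whose bond breaks has no such stretch at the saddle point, and that stretch's zero-point energy comes off the barrier; all other modes together close again 3.8 kcal/mol of the gap of 4.9 kcal/mol that the modes above 2,500 cm-1 put between the two zero-point steps.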